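Which bonds change in `C[N+:1](C)([CH2:4][CH3:8])[CH-:3][c:5]1cccc(F)c1>>[CH2:8]=[CH2:4].C[N:1](C)[CH2:3][c:5]1cccc(F)c1`, and what stands at the reacting atoms of each molecule as drawn?

H8-C3 has to form, while H8-C8 and C4-N1 have to break. As drawn, from left to right, this step is an alpha',beta elimination of a free ammonium ylide over five centres, the ylide carbon taking the beta hydrogen, giving an alkene and a tertiary amine.

In the reactant `[CH3:8][CH2:4][N+:1](C)(C)[CH-:3][c:5]1cccc(F)c1`, N1 bears the formal positive charge and has four carbon neighbours: two methyl carbons, C4 and C3. C3 bears the formal negative charge and one hydrogen, and it is bonded to C5 of a benzene ring that has a fluorine meta to C5. C4 is the methylene carbon of the ethyl group on N1. C8 is the methyl carbon of that ethyl group, and H8 is one of its three hydrogens.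

One product, `[CH2:8]=[CH2:4]`, is ethene, and in it C8-C4 rises to a double bond. The other product, `C[N:1](C)[CH2:3][c:5]1cccc(F)c1`, has three carbon neighbours on N1, which carries no formal charge. C3 also carries no formal charge in this amine, and it bears two hydrogens, the former H8 among them.

Every barrier is taken from the reactant at its lowest located minimum; every structure stays as optimised in the gas phase; a solvent model changes the energy alone; all barriers rest on electronic energies from B3LYP-D3(BJ)/def2-SVP. The barrier of this step is 17.5 kcal/mol in a conductor-like polarizable continuum model of acetonitrile, 19.2 kcal/mol in the SMD (solvation model based on density) continuum model of acetonitrile; that makes a shift of +1.7 kcal/mol. Looking at all 35 counted steps of this class, the median of the shifts is +1.5 kcal/mol, and +1.0 kcal/mol to +1.7 kcal/mol is the span of eight in ten; this step belongs to those counted and lies at the upper edge of that span. Turning to a further step of this class, the class's rule gives that step's barrier in the SMD model of acetonitrile as the one in the conductor-like model of acetonitrile plus 1.5 kcal/mol, in most cases within 0.5 kcal/mol, the span's greatest distance from the median; what the margin covers is the shift's spread among the counted steps, not a model's error. On the present step 17.5 kcal/mol plus 1.5 kcal/mol comes out at 19.0 kcal/mol, while the SMD model of acetonitrile gives 19.2 kcal/mol, and that leaves 0.2 kcal/mol, inside the margin; the barrier in the conductor-like model of acetonitrile, left as it is, lies 1.7 kcal/mol from the value computed in the SMD model of acetonitrile.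

How often such an estimate holds was counted on some computed cases of the class; for further cases it may hold less often.

On the same geometries the more reliable ωB97M-V/def2-TZVP puts this step's gas-phase barrier 9.9 kcal/mol higher than B3LYP-D3(BJ)/def2-SVP does.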